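You begin with the groups on or next to the reacting atoms, and they can be read straight off the drawing: `C[C:5]1=[CH:2][CH:3]=[CH:8]C1.N#C[C:6]#[CH:4]>>C[C@:5]12C[C@H:8]([CH:3]=[CH:2]1)[C:6](C#N)=[CH:4]2`. As drawn, from left to right, this step is a Diels-Alder reaction with an alkyne as the dienophile.

What is the diene here? It is a methylcyclopentadiene, a ring of five carbons with its double bonds at C5-C2 and C3-C8. C5 bears the methyl group and is joined to the ring's methylene carbon. C8 bears a hydrogen and is joined to that same methylene carbon, so this carbon stands next to both ends of the diene. The inner carbons, C2 and C3, bear one hydrogen each.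

And the alkyne? It is cyanoacetylene, with its triple bond between C4 and C6. C6 bears the cyano group, and C4 bears a hydrogen.

Which bonds change? Two bonds form. The new bond C5-C4 joins the methyl-bearing end of the diene to the hydrogen-bearing alkyne carbon, and the new bond C8-C6 joins the other end of the diene to the carbon with the cyano group. C2-C3, drawn single in the diene, rises to a double bond. C5-C2 and C3-C8 each drop to a single bond, and C4-C6 drops to a double bond. At the saddle point, the reacting atoms C5, C2, C3, C8, C6 and C4 form a ring of six atoms.

What is new in the product? It is bicyclic, and the methylene carbon now bridges C5 and C8. C5 is a quaternary carbon bearing the methyl group, and the cyano group stands on the double bond C4-C6.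

The geometries come from B3LYP-D3(BJ)/def2-SVP; the barriers, electronic energies in the gas phase, count from the separated molecules. 18.1 kcal/mol at B3LYP/def2-SVP, 10.2 kcal/mol at B3LYP-D3(BJ)/def2-SVP: this step's barrier moves by -7.9 kcal/mol between the two. Over 78 steps of the class, computed alike, that change has a median of -8.5 kcal/mol; its middle eight tenths run from -9.8 kcal/mol to -7.3 kcal/mol: this step lies inside that span. The barrier at B3LYP/def2-SVP with the class's median added came within 1.3 kcal/mol of the barrier at B3LYP-D3(BJ)/def2-SVP in eight of ten or more of these steps: allow for as much on a next step of the class. Held against this step: the sum, 9.6 kcal/mol, lies 0.6 kcal/mol from the barrier at B3LYP-D3(BJ)/def2-SVP, 10.2 kcal/mol: inside the allowance.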